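`CC(=O)[C:4]([CH:5]=[CH2:6])=[CH2:7].FC(F)[CH:9]=[O:3]`

What does exchanging the bromo group on C4 for an acetyl group do to the barrier and the transition state of this ring closure?

The bonds change in a ring of six reacting atoms: C4, C5, C6, C9, O3 and C7. The acetyl member is drawn as `CC(=O)[C:4]([CH:5]=[CH2:6])=[CH2:7].FC(F)[CH:9]=[O:3]>>CC(=O)[C:4]1=[CH:5][CH2:6][C@@H:9](C(F)F)[O:3][CH2:7]1`. The bromo member starts from the diene `[CH2:6]=[CH:5][C:4](=[CH2:7])Br` instead of `[CH2:6]=[CH:5][C:4](=[CH2:7])C(C)=O`, and the aldehyde `[O:3]=[CH:9]C(F)F` is the partner in both. Two bonds form: C6-C9 joins one end of the diene to the aldehyde carbon, and C7-O3 joins the other end to the aldehyde oxygen. In the drawn product, C5-C4 rises to a double bond, while C6-C5, C4-C7 and C9-O3 each drop to a single bond.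

The varied group stands on C4. This atom forms no new bond and loses none, yet it is bonded directly to C7, an atom that gains one. The group therefore sits next to a reacting end of the diene. Two questions are open. What does the exchange do to the barrier, and what does it do to each new bond at the saddle point?

Energies come in now: here the level is ωB97M-V/def2-TZVP//B3LYP-D3(BJ)/def2-SVP in the gas phase, energies are told in electronic energy and a barrier is measured from the separated molecules, save where something else is named. For this pair, from the bromo member to the acetyl member the barrier in electronic energy above the separated molecules at ωB97M-V/def2-TZVP//B3LYP-D3(BJ)/def2-SVP in the gas phase goes down by 6.1 kcal/mol, from 20.8 kcal/mol to 14.7 kcal/mol.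

Now the transition states, one bond at a time. C7-O3 closes on C7, the direct neighbour of C4, and this is the bond to ask about at the outset. How long is it in each member? C7-O3 at the transition state of the acetyl member, 2.04 Å, is shorter than that bond at the transition state of the bromo member, 2.08 Å. C6-C9 closes at the opposite end of the diene, with C5 between C6 and C4. How long is that bond? C6-C9 at the transition state of the acetyl member, 2.07 Å, is longer than that bond at the transition state of the bromo member, 2.03 Å.

How far have the two bonds come, and how evenly? Bond orders are Wiberg bond orders in the IAO basis, at B3LYP-D3(BJ)/def2-SVP. The two members are about the same in the mean share of their change in bond order that the two forming bonds have made and the synchronicity, all at the transition state. As for the place of the saddle point on the path, the transition state is early in both members.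

Where does the step end? The reaction energy in electronic energy between the separate, relaxed molecules of the two sides at ωB97M-V/def2-TZVP//B3LYP-D3(BJ)/def2-SVP in the gas phase for the acetyl member, -39.0 kcal/mol, is lower than that for the bromo member, -34.6 kcal/mol.

How far does the effect on the barrier hang on the level? The barrier in electronic energy above the separated molecules at B3LYP-D3(BJ)/def2-SVP in the gas phase for the bromo member, 14.8 kcal/mol, is higher than that for the acetyl member, 9.1 kcal/mol.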